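Of the forming and the breaking bond at nitrogen, which moves first? Nothing can be settled before the structures are on the table: `COC(OC)[C:5](C)(C)[C:9](=[O:2])[N-:6][Cl:1]>>COC(OC)[C:5](C)(C)[N:6]=[C:9]=[O:2].[Cl-:1]`. The step drawn here, read from left to right, is a Hofmann rearrangement of an N-haloamide anion to an isocyanate and a halide ion.

Start with what the drawing settles. N6 bears the formal negative charge and holds Cl1 on one side and the carbonyl carbon C9 on the other. C5 carries two methyl groups and a carbon with two methoxy groups, and its fourth bond goes to C9. On the right, C5 stands on N6, C9 sits between N6 and O2 in the isocyanate, and the chloride is free. C5-N6 forms, C5-C9 breaks, N6-Cl1 breaks, and C9-N6 rises to a double bond.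

Does the chloride leave in a stage of its own, with an intermediate to look for, or do these changes share one passage? The path has a single stage.

That leaves one saddle point to inspect. What do the three bonds measure there? The optimised structure has lengths of 2.21 Å for C5-N6 and 1.80 Å for C5-C9 and 2.39 Å for N6-Cl1 at the transition state. The two breaking bonds start with C5-C9 measuring 1.57 Å at the reactant end of the path and N6-Cl1 measuring 1.81 Å, and the forming one finishes with C5-N6 measuring 1.46 Å at the product end of the path.

Lengths of different bonds still have to be put on a common scale: how far has each one come? For this, by bond order is meant the Wiberg bond order in the IAO basis, by charge the IAO charge, at B3LYP-D3(BJ)/ma-def2-SVP (with p functions on hydrogen). The structure shows C5-N6 with a bond order of 0.21 at the transition state, C5-C9 with a bond order of 0.53 and N6-Cl1 with a bond order of 0.34. C5-N6 has covered 21% of the way to its product bond order, and C5-C9 has covered 41% of the way to its product bond order. N6-Cl1 has covered 62% of the way to its product bond order. As for the two bonds at nitrogen, along the path C5-N6 lags behind N6-Cl1.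

Where does this put the saddle point between the two ends of the path? The three forming and breaking bonds have made 42% of their change in bond order on average at the transition state, and the saddle point is central.

Has the chlorine taken up charge to go with its stretched bond? Chlorine carries a charge of -0.14 e on Cl1 at the reactant end of the path and then a charge of -0.69 e on Cl1 at the transition state. Nitrogen has a charge of -0.54 e on N6 at the reactant end of the path and then a charge of -0.34 e on N6 at the transition state.

Only now comes the question of height, and a sceptic wants to know how much of the answer hangs on the functional. What follows is electronic energy at ωB97M-V/def2-TZVP on geometries from B3LYP-D3(BJ)/ma-def2-SVP (with p functions on hydrogen) in a conductor-like polarizable continuum model of water, with each barrier counted from the minimum at the reactant end of the path, wherever nothing else is named; the geometries were optimised in that medium too. In the calculation, on the geometries optimised at B3LYP-D3(BJ)/ma-def2-SVP (with p functions on hydrogen), the saddle point's and those of the minima on both sides, the barrier in electronic energy above the minimum at the reactant end of the path in a conductor-like polarizable continuum model of water comes to 14.4 kcal/mol at B3LYP-D3(BJ)/ma-def2-SVP (with p functions on hydrogen), 15.5 kcal/mol at B3LYP-D3(BJ)/def2-TZVP, 22.1 kcal/mol at M06-2X/def2-TZVP, 21.4 kcal/mol at ωB97X-D/def2-TZVP and 22.2 kcal/mol at ωB97M-V/def2-TZVP.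

And where does the step end? The calculation puts that end at a -43.6 kcal/mol reaction energy at ωB97M-V/def2-TZVP//B3LYP-D3(BJ)/ma-def2-SVP (with p functions on hydrogen) in a conductor-like polarizable continuum model of water, in electronic energy, between the minima at the two ends of the path.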